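On the left of `CS[C:4]1=[CH:6][C@H:3]2[CH:9]=[CH:7][C@:11]1(C)[O:2][C:8]2=O>>CS[c:4]1[c:11](C)[cH:7][cH:9][cH:3][cH:6]1.O=[C:8]=[O:2]`, a methyl group stands on C11 and a single hydrogen on C3. Next to C11, C4 carries a methylthio group. C8 is the carbonyl carbon of a ring ester, joined to C3 and to the ring oxygen O2, and O2 is joined to C11.

As drawn, from left to right, this step is a retro-Diels-Alder loss of carbon dioxide from the bicyclic adduct of a 2-pyrone and an alkyne.

What is each molecule? The reactant `CS[C:4]1=[CH:6][C@H:3]2[CH:9]=[CH:7][C@:11]1(C)[O:2][C:8]2=O` is one molecule with bridgeheads C3 and C11, linked by the pair C4 and C6, the pair C7 and C9, and the ester pair O2 and C8. On the right stand two molecules: `CS[c:4]1[cH:6][cH:3][cH:9][cH:7][c:11]1C`, a benzene ring made of C3, C4, C6, C7, C9 and C11, and `O=[C:8]=[O:2]`, carbon dioxide, which holds C8, O2 and the carbonyl oxygen.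

Which bonds are gone? C3-C8 breaks, and C11-O2 breaks.

Which bonds are new? No two atoms that stand apart on the left are bonded on the right. O2-C8 rises to a double bond.

What happens inside the carbon ring? C4-C6 and C7-C9, drawn double on the left, become bonds of the benzene ring. C3-C6, C3-C9, C4-C11 and C7-C11, drawn single on the left, gain double-bond character.

The class is one in which one molecule becomes two; a reaction energy here is the product side's energy less the reactant side's, taken between the separate, relaxed molecules of the two sides; a single level serves throughout, B3LYP-D3(BJ)/def2-SVP in the gas phase, for geometries and harmonic frequencies too; free energies are for ideal gases at 298.15 K, each species at 1 atm.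

This step's reaction energy: -44.6 kcal/mol in electronic energy, -58.2 kcal/mol in free energy; the correction is -13.6 kcal/mol.

One molecule ends as two, so vibration has turned into free motion: the entropy term alone comes to -12.8 kcal/mol; the rest of the correction, -0.8 kcal/mol, is zero-point energy and thermal enthalpy.

Class aside, over 8,144 computed steps in which one molecule becomes two, none larger than 24 non-hydrogen atoms, the correction has a median of -15.1 kcal/mol, and four in five lie between -17.1 kcal/mol and -13.3 kcal/mol; for a similar step of a class not counted here: take 15.1 kcal/mol off its electronic reaction energy; margin 2.0 kcal/mol. The margin is too narrow for some kinds of splitting, though, which take off about 18 kcal/mol.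

Narrowed to this class (367 counted steps) the median correction is -13.5 kcal/mol and four in five fall between -14.4 kcal/mol and -12.9 kcal/mol; the step told here stands inside that range.

The class's rule gives a further step's reaction energy in free energy as its electronic reaction energy less 13.5 kcal/mol, give or take 0.9 kcal/mol, as far as that range reaches from the median; the margins told here describe the correction's spread, not the reaction energy's accuracy.

On this step, by the count of molecules alone, -44.6 kcal/mol less 15.1 kcal/mol gives -59.7 kcal/mol, 1.5 kcal/mol from the computed -58.2 kcal/mol: inside the count's margin of 2.0 kcal/mol.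

By the class's median, -44.6 kcal/mol less 13.5 kcal/mol, the estimate for this step is -58.1 kcal/mol: a gap of 0.1 kcal/mol to the computed -58.2 kcal/mol, inside the class's margin of 0.9 kcal/mol; of the two the class's rule lands nearer.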